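The groups around the reacting atoms can be read straight off the drawing: `CCC[N:7]([C:1](C)=[O:6])[Si:5](C)(C)C>>CCC/[N:7]=[C:1](\C)[O:6][Si:5](C)(C)C`. On the left, N7 carries three groups: a straight propyl chain, the silicon Si5 with its three methyl groups, and the carbon C1. C1 in turn carries a methyl group and a double bond to O6, so the left-hand molecule is an amide with a trimethylsilyl group on its nitrogen. O6 has C1 as its one neighbour. On the right, Si5 with its three methyl groups sits on O6, and N7 keeps the propyl chain and C1.

As drawn, from left to right, this step is a 1,3-shift of a silyl group from nitrogen to oxygen.

Four atoms take part: Si5, N7, C1 and O6. Si5 leaves N7 and arrives at O6, and these two atoms share C1 as their common neighbour. One bond forms, Si5-O6, and one bond breaks, Si5-N7. The other two bonds change order: N7-C1 rises to a double bond, and C1-O6 drops to a single bond. Counting neighbours on each side of the arrow gives the same account. Si5 has three methyl carbons and N7 on the left, three methyl carbons and O6 on the right. C1 has three neighbours on both sides: its methyl carbon, N7 and O6. N7 goes from three neighbours to two, and O6 goes from one neighbour to two. The two molecules are isomers, and neither carries a formal charge. Nothing enters the step and nothing leaves it. The propyl chain stays on N7, the methyl group stays on C1, and the three methyl groups stay on Si5. No hydrogen moves. The bonds to watch along the path are the two at Si5 and the two at C1.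

A bond's progress is the share made of its change in Wiberg bond order from end to end of the path; the energies, electronic, in the gas phase, at B3LYP-D3(BJ)/def2-SVP, count from the minimum at the reactant end of the path. This step's barrier is 18.0 kcal/mol and its reaction energy +4.7 kcal/mol. The saddle point has Si5-O6 at 1.98 Å (bond order 0.42) and Si5-N7 at 2.05 Å (bond order 0.45). The 46 steps of its class, computed alike, have a median of 51% for how far the two forming and breaking bonds have come at the saddle point, and eight of ten lie between 48% and 55%; here it is 50% on the mean: this step lies inside that span. Up to a reaction energy of +9.2 kcal/mol, their median, these steps make up the less uphill half, with saddle points at a median of 49%; the other half at 53%: in this class the bonds have come less far at the saddle points of the less uphill steps; this step is of the less uphill half. Its class beside two others computed alike, in the order of their median reaction energies; each gives that median and the median of how far the bonds have come at the saddle points: a 1,3-dipolar cycloaddition of an azomethine ylide to an alkene, 258 steps: -43.0 kcal/mol, 27%; a 1,3-dipolar cycloaddition of a nitrone to an alkene, 415 steps: -20.9 kcal/mol, 39%; this step's class, 46 steps: +9.2 kcal/mol, 51%.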